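Which bonds have to be made and broken in `CC[N-:1]/[N+:6](C)=[N:8]/C.COC(=O)[CH:9]=[CH2:2]>>CC[N:1]1[N:6](C)[N:8](C)[C@@H:9](C(=O)OC)[CH2:2]1`?

The step drawn here, read from left to right, is a 1,3-dipolar cycloaddition of an azimine to an alkene. Two bonds form, N8-C9 and N1-C2, and no bond breaks outright. N8-N6 drops to a single bond, and C9-C2 drops to a single bond as well.

What does the azimine bring to these bonds? It is an open chain of three nitrogen atoms. N1 is the end atom that carries the ethyl group and the formal negative charge. N6, in the middle, carries a methyl group and the formal positive charge, and it is joined to N1 by a single bond and to N8 by a double bond. N8, the other end atom, carries a methyl group.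

What does the alkene bring? It is a methyl ester, and its double bond joins C9 and C2. C9 carries one hydrogen and the ester group; C2 is a methylene end with two hydrogens. The ester group itself, a carbonyl carbon with its two oxygens and the methoxy methyl, stays outside the reacting atoms.

Which end meets which? N8, with its methyl group, bonds to C9, the carbon with the ester group, and N1, with its ethyl group, bonds to C2, the methylene end.

What is new in the product? A saturated ring of five atoms has closed, running N1, N6, N8, C9, C2. Both formal charges are gone, each nitrogen has three single bonds and keeps its own group, and C9 is now a stereocentre, drawn as one configuration.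

The geometries come from B3LYP-D3(BJ)/def2-SVP; the barriers, electronic energies in the gas phase, count from the separated molecules. This step's numbers are for its endo transition state. This step's barrier reads 8.8 kcal/mol at B3LYP-D3(BJ)/def2-SVP and 13.6 kcal/mol at B3LYP-D3(BJ)/def2-TZVP, a move by +4.8 kcal/mol. In its class, 162 steps computed alike, the same change comes to +6.4 kcal/mol in the median and to between +4.5 kcal/mol and +7.8 kcal/mol in eight of ten: this step lies inside that span. For a next step of this class computed alike: add the class's median to the barrier at B3LYP-D3(BJ)/def2-SVP and allow for 1.9 kcal/mol: in eight of ten or more of these steps the sum lay that near the barrier at B3LYP-D3(BJ)/def2-TZVP. For this step too the sum came within the allowance: 15.2 kcal/mol, 1.6 kcal/mol from its barrier at B3LYP-D3(BJ)/def2-TZVP; taken as it is, the barrier at B3LYP-D3(BJ)/def2-SVP misses that at B3LYP-D3(BJ)/def2-TZVP by 4.8 kcal/mol; this step is one of the 162 steps counted.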